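Let us put the two partners on the board and read what sits on the reacting atoms. The acid is `C[C:1](O)=[O:9]`: C1 carries a methyl group, a hydroxyl group and the doubly bonded O9. The other partner is `N[CH:2]=[CH2:3]`: C2 bears the amino group and one hydrogen, and C3 is the methylene end. The product is `C[C@@:1]1(O)[O:9][C@H:2](N)[CH2:3]1`, a ring of four atoms made of C1, O9, C2 and C3. Two new bonds are needed. C1-C3 forms and O9-C2 forms. C2-C3 drops to a single bond, and C1-O9 drops to a single bond as well. As drawn, nothing breaks outright.

What would one expect from the drawing alone? The forecaster reasoned that the amino group on C2 pushes electron density onto C3. It reasoned that C1 is the electrophilic centre, so C3 should attack C1 at the outset. Negative charge was expected to build on O9 and positive charge on C2, and the oxygen should close onto C2 only afterwards. The forecaster pictured a single saddle point on a path that would nevertheless run as two stages, an addition and then a ring closure. The forecaster judged the acid carbonyl to be a poor electrophile and expected the reaction to be uphill. From that it inferred that the transition state should be late. The forecaster thought that the lost conjugation and the small ring would together make the barrier high.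

Now we walk along the path, and we need conventions for that. On the bonds, bond orders are Wiberg bond orders in the IAO basis and charges are IAO charges. On the energies, what follows is electronic energy at B3LYP-D3(BJ)/def2-SVP in the gas phase wherever nothing else is named, with each barrier counted from the complex of the two partners.

We begin at the reactant end and look at the two contacts across the four-membered arrangement. The calculation gives that at 2% of the stretch of the path in which the bonds change the electronic energy at B3LYP-D3(BJ)/def2-SVP in the gas phase is 18.9 kcal/mol above the complex of the two partners, with C1-C3 at 2.34 Å (bond order 0.09), O9-C2 at 2.58 Å (0.02).

Where is the top of the profile? The calculation gives that the transition state comes at 49% of the stretch of the path in which the bonds change. On its position, the blind forecast that the transition state would be late does not hold: judged by how far the bond changes have come, the transition state is central. At that place at the transition state, O9-C2 is less advanced than C1-C3.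

How high is it? The calculation places there a 47.8 kcal/mol barrier in electronic energy above the complex of the two partners at B3LYP-D3(BJ)/def2-SVP in the gas phase. A single-point energy on the same geometry gives a 44.9 kcal/mol barrier in electronic energy above the complex of the two partners at ωB97M-V/def2-TZVP//B3LYP-D3(BJ)/def2-SVP in the gas phase. On the height, the blind forecast of 38.0 kcal/mol for the barrier in electronic energy above the complex of the two partners at B3LYP-D3(BJ)/def2-SVP in the gas phase came out 9.8 kcal/mol too low.

Beyond the top, the thing to watch is the oxygen end of the ring, set against the carbon-carbon contact. The calculation gives that at 77% of the stretch of the path in which the bonds change the electronic energy at B3LYP-D3(BJ)/def2-SVP in the gas phase is 33.6 kcal/mol above the complex of the two partners, with C1-C3 at 1.57 Å (bond order 0.92), O9-C2 at 1.91 Å (0.57).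

Which of the two new bonds changes when? The calculation gives that C1-C3 is half changed at 39% of the stretch of the path in which the bonds change, and O9-C2 is half changed at 66% of that stretch. On the sequence, the blind forecast that C1-C3 would change before O9-C2 along the path holds: along the path O9-C2 lags behind C1-C3.

That leaves the question whether the path falls into separate parts. On the shape of the path, the forecast that the path would run in two stages does not hold: along the path the bonds change in one stage.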